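Start with what is drawn. In `C/[N+:6]([CH2-:9])=[CH:2]/[C:1](C)=O` the nitrogen N6 carries a methyl group and a formal plus charge. On one side of N6 stands C9, a methylene end with a formal minus charge; on the other stands C2, which holds one hydrogen and an acetyl group through C1. In `CN(C)[CH:7]=[CH2:4]` the double bond runs from C7, which bears the dimethylamino group, to C4, a methylene end. The step as drawn is `C/[N+:6]([CH2-:9])=[CH:2]/[C:1](C)=O.CN(C)[CH:7]=[CH2:4]>>CN(C)[C@H:7]1[CH2:9][N:6](C)[C@@H:2]([C:1](C)=O)[CH2:4]1`. As drawn, from left to right, this step is a 1,3-dipolar cycloaddition of an azomethine ylide to an alkene. Two bonds form, C2-C4 and C9-C7. The product `CC(=O)[C@H]1C[C@@H](N(C)C)CN1C` is a five-membered ring holding one nitrogen.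

The forecaster reasoned that C9 would be the nucleophilic end of the ylide (probably a mistake, as that end is more likely the enolate-like C2) and that C7 would be the electrophilic end of the alkene. It reasoned that the acetyl group would make C2 the acceptor for C4, probably also a mistake, since that group stabilizes negative charge on C2 and leaves C9 the likelier acceptor. That supposed match of charges and a small frontier gap should keep the barrier low. The forecaster expected the acetyl conjugation to be partly surrendered at the transition state, which should keep the barrier from vanishing. The forecaster reasoned that trading two pi bonds for two carbon-carbon sigma bonds would be strongly downhill. It expected the lost delocalization onto the acetyl group and the lost conjugation of the enamine nitrogen to work against that.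

Now the climb itself. Here the level is ωB97M-V/def2-TZVP//B3LYP-D3(BJ)/def2-SVP in the gas phase, energies are told in electronic energy and a barrier is measured from the separated molecules, save where something else is named. The calculation arrives at a barrier of 11.1 kcal/mol in electronic energy above the separated molecules at ωB97M-V/def2-TZVP//B3LYP-D3(BJ)/def2-SVP in the gas phase. The blind forecast of 11.0 kcal/mol for the barrier in electronic energy above the separated molecules at ωB97M-V/def2-TZVP//B3LYP-D3(BJ)/def2-SVP in the gas phase came out 0.1 kcal/mol too low, which counts as a hit.

Zero-point energy is the first correction, and with it the step shows a barrier of 12.5 kcal/mol in electronic energy with zero-point energy above the separated molecules at ωB97M-V/def2-TZVP//B3LYP-D3(BJ)/def2-SVP in the gas phase. Enthalpy is next, and going from electronic energy to enthalpy at B3LYP-D3(BJ)/def2-SVP in the gas phase moves the barrier, counted from the separated molecules, by 0.7 kcal/mol: the two values count as about the same.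

The quantity that goes into a rate constant counts entropy as well as heat in the climb to the saddle point. Its first version comes to a barrier of 25.9 kcal/mol in free energy (harmonic, 1 atm) above the separated molecules at ωB97M-V/def2-TZVP//B3LYP-D3(BJ)/def2-SVP in the gas phase. The treatment of the low modes is the next choice, and here the climb stands at a barrier of 26.4 kcal/mol in free energy (low modes after Grimme, 1 atm) above the separated molecules at ωB97M-V/def2-TZVP//B3LYP-D3(BJ)/def2-SVP in the gas phase. The standard state is the final choice, with a barrier of 24.1 kcal/mol in free energy (harmonic, 1 M) above the separated molecules at ωB97M-V/def2-TZVP//B3LYP-D3(BJ)/def2-SVP in the gas phase for the first treatment. The second treatment has a barrier of 24.5 kcal/mol in free energy (low modes after Grimme, 1 M) above the separated molecules at ωB97M-V/def2-TZVP//B3LYP-D3(BJ)/def2-SVP in the gas phase.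

Now to where the step leads. The path shows a -28.6 kcal/mol reaction energy in electronic energy between the minima at the two ends of the path at B3LYP-D3(BJ)/def2-SVP in the gas phase. It also has a -38.6 kcal/mol reaction energy in electronic energy between the minima at the two ends of the path at ωB97M-V/def2-TZVP//B3LYP-D3(BJ)/def2-SVP in the gas phase. The step has a -51.5 kcal/mol reaction energy in electronic energy between the separate, relaxed molecules of the two sides at ωB97M-V/def2-TZVP//B3LYP-D3(BJ)/def2-SVP in the gas phase. The blind forecast of -44.0 kcal/mol for the reaction energy in electronic energy between the separate, relaxed molecules of the two sides at ωB97M-V/def2-TZVP//B3LYP-D3(BJ)/def2-SVP in the gas phase came out 7.5 kcal/mol too high.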